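What does the step `COC(OC)[C:4](=[CH2:6])[CH2:8][O:9][C:5](C)=[S:7]>>COC(OC)[C:4]([CH2:6][S:7][C:5](C)=[O:9])=[CH2:8]` make and break, and what stands at its reacting atoms?

As drawn, from left to right, this step is a [3,3] rearrangement of an O-allylic thiono compound to the S-allylic thiolo compound, drawn as one step.

The new bond S7-C6 has to form and O9-C8 has to break. The reactant has C8 as a methylene carbon between C4 and O9; O9 is single-bonded to C5, and C5 is double-bonded to S7 and bears a methyl group. C4 is double-bonded to the methylene end C6 and bears a dimethoxymethyl group, a carbon with two methoxy groups and one hydrogen. The product has C6 as the methylene carbon between C4 and S7; S7 is single-bonded to C5, and C5 is double-bonded to O9 and bears the methyl group. C4 is double-bonded to the methylene end C8 and bears the dimethoxymethyl group. On the heteroatom side, S7-C5 drops to a single bond and C5-O9 rises to a double bond. On the carbon side, C4-C6 drops to a single bond and C8-C4 rises to a double bond.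

The comparison is of electronic energies in the gas phase; both levels are run on one set of geometries, from B3LYP-D3(BJ)/def2-SVP; each reaction energy is taken between the reactant and the product, each at its lowest located minimum. From B3LYP-D3(BJ)/def2-SVP to ωB97M-V/def2-TZVP this step's reaction energy goes from -11.8 kcal/mol to -12.9 kcal/mol, a shift of -1.1 kcal/mol. Within the class, over 344 counted steps, the median shift is -1.3 kcal/mol, with eight of ten between -1.9 kcal/mol and -0.8 kcal/mol; this step is among those counted and lies inside that span. As to a further step of the class, the reaction energy at ωB97M-V/def2-TZVP is estimated as the one at B3LYP-D3(BJ)/def2-SVP less 1.3 kcal/mol, usually to within 0.6 kcal/mol, as far as that span reaches from the median; such a margin covers the move from one level to the other and says nothing of the error left at the second. This step by the rule: -11.8 kcal/mol less 1.3 kcal/mol comes to -13.1 kcal/mol; the calculation at ωB97M-V/def2-TZVP has -12.9 kcal/mol; the difference, 0.2 kcal/mol, is inside the margin.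

How often such an estimate holds was counted on some computed cases of the class; for further cases it may hold less often.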